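B: Where between reactant and product does the saddle point of this step lie?

A: Start from the drawing: `CC(C)[C:2]#[N+:3][N-:7]/[C:8](C1CC1)=[N:9]/C>>CC(C)[c:2]1[n:9](C)[c:8](C2CC2)[n:7][n:3]1`. The step drawn here, read from left to right, is a ring closure of an N-imidoyl nitrile imine to a 4H-1,2,4-triazole.

B: Which bond has to form, and which groups sit on its two ends?

A: C2-N9 forms. C2 is the carbon of the triple bond to N3 and carries the isopropyl group. N9 is the imine nitrogen and carries the methyl group. The cyclopropyl group stands on C8, next to N9. The product is a five-membered ring.

B: And the chain between the two ends?

A: In the reactant, C2-N3 is drawn triple, N7-C8 single and C8-N9 double. In the product, all three belong to the ring.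

B: How close have the two ends come at the saddle point?

A: The optimised structure has C2-N9 at 2.52 Å at the transition state, and the ring ends up with C2-N9 at 1.38 Å at the product end of the path.

B: How far has that bond come in electronic terms?

A: For this, the bond orders are of Wiberg's kind, in the IAO basis and the charges are IAO charges, at B3LYP-D3(BJ)/def2-SVP. The saddle point carries a C2-N9 bond order of 0.17 at the transition state, and C2-N9 has covered 9% of the way to its product bond order.

B: What do the chain bonds look like at that point?

A: The same structure has a C2-N3 bond order of 2.25, a C8-N9 bond order of 1.70 and an N7-C8 bond order of 1.13.

B: Does charge move at the two ends of the new bond?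

A: At the carbon end, the calculation has C2 with a charge of 0.04 e at the reactant end of the path and C2 with a charge of 0.11 e at the transition state. At the nitrogen end, it has N9 with a charge of -0.38 e at the reactant end of the path and N9 with a charge of -0.37 e at the transition state.

B: So what is the answer to my question, and how do the bonds change along the path?

A: The transition state is early, and along the path the bonds change in one stage.

B: How high is the climb to that point?

A: Unless the sentence names something else, read every energy as enthalpy at M06-2X/def2-TZVP on geometries from B3LYP-D3(BJ)/def2-SVP in the gas phase and every barrier as measured from the minimum at the reactant end of the path. The calculation gives a barrier of 3.7 kcal/mol in enthalpy above the minimum at the reactant end of the path at M06-2X/def2-TZVP//B3LYP-D3(BJ)/def2-SVP in the gas phase.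

B: Does a continuum medium move that barrier?

A: At B3LYP-D3(BJ)/def2-SVP, in electronic energy, the SMD (solvation model based on density) continuum model of acetonitrile in place of the gas phase moves the barrier, counted from the reactant at its lowest located minimum, by 0.5 kcal/mol: the two values count as about the same.

B: Where does the step end?

A: Computed, the ring closure ends with a reaction energy that comes to -57.3 kcal/mol in enthalpy between the minima at the two ends of the path at M06-2X/def2-TZVP//B3LYP-D3(BJ)/def2-SVP in the gas phase.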